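`O=[N+]([O-])c1ccc(-[c:5]2[n:7][n:3][cH:1][n:10][n:9]2)cc1.[CH:11]#[CH:8]`

Let us begin with what is on the board, before anything moves. The first molecule is a six-membered ring of four nitrogens and two carbons. C5 carries a phenyl ring with a nitro group in the para position, and its ring neighbours are N7 and N9. C1 carries a hydrogen, and its ring neighbours are N3 and N10. The partner is acetylene, with a hydrogen on each of C8 and C11. The step on the board is `O=[N+]([O-])c1ccc(-[c:5]2[n:7][n:3][cH:1][n:10][n:9]2)cc1.[CH:11]#[CH:8]>>O=[N+]([O-])c1ccc([C@@:5]23[N:7]=[N:3][C@@H:1]([N:10]=[N:9]2)[CH:8]=[CH:11]3)cc1`.

The step drawn here, read from left to right, is a Diels-Alder reaction of an azine with an alkyne.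

We can read the changes straight off the drawing. C5-C11 and C1-C8 form. C11-C8 goes from a triple bond to a double bond. C5-N7, C5-N9, N3-C1 and N10-C1 each drop to a single bond, while N7-N3 and N9-N10 each rise to a double bond. C5 and C1 become the bridgehead carbons of a bicyclic frame.

How hard should this be? The forecaster reasoned that a ring so rich in nitrogen is a strongly electron-poor diene. It reasoned that an alkyne lacking any donor group is a poor partner for that ring. The para nitro group should help the approach somewhat. The forecaster judged that the barrier would mainly reflect the distortion needed to bend the linear acetylene and fold the ring. For the whole step, a triple bond traded for a double bond and two sigma bonds should pay, so the forecaster expected a clearly negative reaction energy. It also expected the new bicyclic frame and the lost delocalization of the ring to temper that energy.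

Now we need numbers. The setting, unless another is named: electronic energy, ωB97M-V/def2-TZVP//B3LYP-D3(BJ)/def2-SVP, the gas phase, with a barrier measured from the separated molecules.

On that footing we get a barrier of 16.9 kcal/mol at ωB97M-V/def2-TZVP//B3LYP-D3(BJ)/def2-SVP in the gas phase, in electronic energy, above the separated molecules. The blind forecast of 21.0 kcal/mol for the barrier in electronic energy above the separated molecules at ωB97M-V/def2-TZVP//B3LYP-D3(BJ)/def2-SVP in the gas phase turned out 4.1 kcal/mol too high.

Let us walk through the other kinds of energy for this same saddle point. With zero-point energy included, we write down a barrier of 17.9 kcal/mol at ωB97M-V/def2-TZVP//B3LYP-D3(BJ)/def2-SVP in the gas phase, in electronic energy with zero-point energy, above the separated molecules. Enthalpy brings us to a barrier of 16.9 kcal/mol at ωB97M-V/def2-TZVP//B3LYP-D3(BJ)/def2-SVP in the gas phase, in enthalpy, above the separated molecules. Free energy comes next, with a barrier of 28.2 kcal/mol at ωB97M-V/def2-TZVP//B3LYP-D3(BJ)/def2-SVP in the gas phase, in free energy (harmonic, 1 atm), above the separated molecules.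

A word on the soft vibrations: Grimme's treatment gives each vibration an entropy lying between that of a harmonic oscillator and that of a free rotor, the softer the vibration the closer to the rotor, while zero-point energy and enthalpy stay harmonic. With that treatment we have a barrier of 28.3 kcal/mol at ωB97M-V/def2-TZVP//B3LYP-D3(BJ)/def2-SVP in the gas phase, in free energy (low modes after Grimme, 1 atm), above the separated molecules.

The standard state is the last thing we vary. The harmonic treatment there gives a barrier of 26.3 kcal/mol at ωB97M-V/def2-TZVP//B3LYP-D3(BJ)/def2-SVP in the gas phase, in free energy (harmonic, 1 M), above the separated molecules. Grimme's treatment there gives a barrier of 26.4 kcal/mol at ωB97M-V/def2-TZVP//B3LYP-D3(BJ)/def2-SVP in the gas phase, in free energy (low modes after Grimme, 1 M), above the separated molecules.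

Where does the step lead? The path gives a -35.0 kcal/mol reaction energy at ωB97M-V/def2-TZVP//B3LYP-D3(BJ)/def2-SVP in the gas phase, in electronic energy, between the minima at the two ends of the path. We also have a -33.2 kcal/mol reaction energy at B3LYP-D3(BJ)/def2-SVP in the gas phase, in electronic energy, between the minima at the two ends of the path. The calculation finds a -38.9 kcal/mol reaction energy at ωB97M-V/def2-TZVP//B3LYP-D3(BJ)/def2-SVP in the gas phase, in electronic energy, between the separate, relaxed molecules of the two sides. The blind forecast of -22.0 kcal/mol for the reaction energy in electronic energy between the separate, relaxed molecules of the two sides at ωB97M-V/def2-TZVP//B3LYP-D3(BJ)/def2-SVP in the gas phase turned out 16.9 kcal/mol too high.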